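Which groups sit on the reacting atoms of `CC(C)C[C@H:6]([CH:7]=[CH2:5])[S:8][C:4]#[N:3]>>CC(C)C/[CH:6]=[CH:7]/[CH2:5][N:3]=[C:4]=[S:8]`? On the left, C6 bears S8, a hydrogen and an isobutyl group. Next to it stands C7, the inner carbon of a vinyl group whose end is the methylene C5. S8 carries the cyano group, with C4 triple-bonded to N3.

As drawn, from left to right, this step is a [3,3]-sigmatropic rearrangement of an allylic cyanate or thiocyanate to an isocyanate or isothiocyanate.

Which bonds change? N3-C5 forms and S8-C6 breaks. C4-S8 rises to a double bond, C6-C7 rises to a double bond, N3-C4 drops from a triple to a double bond, and C7-C5 drops to a single bond. At the transition state the reacting atoms form a ring of six atoms.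

How high should the barrier be? The forecaster reasoned that the carbon-sulfur bond at the secondary carbon was weak and long. That bond should be cheap to stretch. It thought the isobutyl group would mildly stabilise the alkene character developing at C6. The forecaster argued that the cyano nitrogen was a good nucleophilic end. The forecaster concluded that the barrier would be accessible.

And the energy of the whole step? The forecaster reasoned that a strong carbon-nitrogen single bond would replace a weak carbon-sulfur single bond. The alkene would gain from its move to an internal, trans-disubstituted position. A further gain was expected from the heteroatom's move from a secondary carbon to a primary one. The forecaster concluded that the step would run clearly downhill.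

Now for the numbers. Unless something else is named, an energy here is an electronic energy at ωB97M-V/def2-TZVP on geometries from B3LYP-D3(BJ)/def2-SVP in the gas phase and a barrier is counted from the reactant at its lowest located minimum. For the saddle point the calculation gives a 25.4 kcal/mol barrier at ωB97M-V/def2-TZVP//B3LYP-D3(BJ)/def2-SVP in the gas phase, in electronic energy, above the reactant at its lowest located minimum. The blind forecast of 26.0 kcal/mol for the barrier in electronic energy above the reactant at its lowest located minimum at ωB97M-V/def2-TZVP//B3LYP-D3(BJ)/def2-SVP in the gas phase was 0.6 kcal/mol too high, which counts as a hit.

What becomes of that figure in other kinds of energy? Zero-point energy brings a 25.1 kcal/mol barrier at ωB97M-V/def2-TZVP//B3LYP-D3(BJ)/def2-SVP in the gas phase, in electronic energy with zero-point energy, above the reactant at its lowest located minimum. The enthalpy of activation is the heat content of the saddle point minus that of the reactant, with zero-point and thermal terms included. Enthalpy brings a 24.6 kcal/mol barrier at ωB97M-V/def2-TZVP//B3LYP-D3(BJ)/def2-SVP in the gas phase, in enthalpy, above the reactant at its lowest located minimum. Harmonic free energy brings a 25.9 kcal/mol barrier at ωB97M-V/def2-TZVP//B3LYP-D3(BJ)/def2-SVP in the gas phase, in free energy (harmonic, 1 atm), above the reactant at its lowest located minimum. The other standard state brings a 25.9 kcal/mol barrier at ωB97M-V/def2-TZVP//B3LYP-D3(BJ)/def2-SVP in the gas phase, in free energy (harmonic, 1 M), above the reactant at its lowest located minimum. The treatment of the low modes brings a 25.6 kcal/mol barrier at ωB97M-V/def2-TZVP//B3LYP-D3(BJ)/def2-SVP in the gas phase, in free energy (low modes after Grimme, 1 atm), above the reactant at its lowest located minimum. With both changes in place, the step has a 25.6 kcal/mol barrier at ωB97M-V/def2-TZVP//B3LYP-D3(BJ)/def2-SVP in the gas phase, in free energy (low modes after Grimme, 1 M), above the reactant at its lowest located minimum.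

What do other levels make of the same geometries? On the geometries optimised at B3LYP-D3(BJ)/def2-SVP, the saddle point's and those of the minima on both sides, the barrier in electronic energy above the reactant at its lowest located minimum in the gas phase comes to 16.8 kcal/mol at B3LYP-D3(BJ)/def2-SVP, 15.4 kcal/mol at B3LYP/6-31G(d), 15.1 kcal/mol at B3LYP-D3(BJ)/6-31G(d), 24.8 kcal/mol at ωB97X-D/def2-TZVP and 25.4 kcal/mol at ωB97M-V/def2-TZVP. Measured from the geometry's own level, going from B3LYP-D3(BJ)/def2-SVP to ωB97X-D/def2-TZVP//B3LYP-D3(BJ)/def2-SVP, in electronic energy in the gas phase, raises the barrier, counted from the reactant at its lowest located minimum, by 8.0 kcal/mol. On the smaller basis set, going from B3LYP-D3(BJ)/def2-SVP to B3LYP/6-31G(d)//B3LYP-D3(BJ)/def2-SVP, in electronic energy in the gas phase, lowers the barrier, counted from the reactant at its lowest located minimum, by 1.4 kcal/mol (this shift includes the effect of dropping the dispersion correction). The dispersion-corrected counterpart follows: going from B3LYP-D3(BJ)/def2-SVP to B3LYP-D3(BJ)/6-31G(d)//B3LYP-D3(BJ)/def2-SVP, in electronic energy in the gas phase, lowers the barrier, counted from the reactant at its lowest located minimum, by 1.7 kcal/mol.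

What does a continuum medium do? The barrier, counted from the reactant at its lowest located minimum, moves by 0.4 kcal/mol on the way from the gas phase into a conductor-like polarizable continuum model of toluene, at B3LYP-D3(BJ)/def2-SVP, in electronic energy: the two values count as about the same. The barrier, counted from the reactant at its lowest located minimum, falls by 1.6 kcal/mol on the way from the gas phase into the SMD (solvation model based on density) continuum model of toluene, at B3LYP-D3(BJ)/def2-SVP, in electronic energy. The barrier, counted from the reactant at its lowest located minimum, moves by 0.8 kcal/mol on the way from the gas phase into a conductor-like polarizable continuum model of acetonitrile, at B3LYP-D3(BJ)/def2-SVP, in electronic energy: the two values count as about the same. The barrier, counted from the reactant at its lowest located minimum, falls by 2.1 kcal/mol on the way from the gas phase into the SMD (solvation model based on density) continuum model of acetonitrile, at B3LYP-D3(BJ)/def2-SVP, in electronic energy.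

Where does the step lead? The path closes with a -5.9 kcal/mol reaction energy at ωB97M-V/def2-TZVP//B3LYP-D3(BJ)/def2-SVP in the gas phase, in electronic energy, between the minima at the two ends of the path. The geometry's own level has a -13.6 kcal/mol reaction energy at B3LYP-D3(BJ)/def2-SVP in the gas phase, in electronic energy, between the minima at the two ends of the path. The step shows a -4.8 kcal/mol reaction energy at ωB97M-V/def2-TZVP//B3LYP-D3(BJ)/def2-SVP in the gas phase, in electronic energy, between the reactant and the product, each at its lowest located minimum. The blind forecast of -10.0 kcal/mol for the reaction energy in electronic energy between the reactant and the product, each at its lowest located minimum at ωB97M-V/def2-TZVP//B3LYP-D3(BJ)/def2-SVP in the gas phase was 5.2 kcal/mol too low.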